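`C/[N:6]=[CH:8]/[CH:5]=[C:2](/C1CCC1)[O:4][C:7](C)=O`

The reactant carries an acetyl group on O4, a cyclobutyl group on C2 and a methyl group on N6, and the reaction as drawn is `C/[N:6]=[CH:8]/[CH:5]=[C:2](/C1CCC1)[O:4][C:7](C)=O>>C[N:6](/[CH:8]=[CH:5]\[C:2](C1CCC1)=[O:4])[C:7](C)=O`. The step drawn here, read from left to right, is a 1,5-shift of an acyl group from oxygen to nitrogen. In the reactant, N6 is an imine nitrogen, doubly bonded to C8, and C8 bears one hydrogen and C5. C5 bears one hydrogen and is doubly bonded to C2, and C2 holds O4 as well as the cyclobutyl group. O4 is the ester oxygen, singly bonded to C7, and C7 is the carbonyl carbon of the acetyl group, with its own oxygen and methyl group. The five atoms N6, C8, C5, C2 and O4 form an open chain between the two ends of the shift. C7 passes from O4 to N6: N6-C7 forms and O4-C7 breaks. In the same step C2-O4 rises to a double bond, C5-C2 drops to a single bond, C8-C5 rises to a double bond and N6-C8 drops to a single bond. The product is a ketone at C2, and N6 is an amide nitrogen carrying the methyl group, the acetyl group and C8. Across C8-C5, N6 and C2 stand cis as drawn. The geometries are those optimised in the gas phase, and a solvent model enters by single-point energies on them; the level is B3LYP-D3(BJ)/def2-SVP throughout, and the kind of energy is electronic; the zero of every barrier is the reactant at its lowest located minimum. In the gas phase this step's barrier is 8.7 kcal/mol; in a conductor-like polarizable continuum model of acetonitrile it is 6.1 kcal/mol, and the shift is -2.6 kcal/mol. In the class as counted, 155 steps, eight of ten shifts lie from -2.9 kcal/mol to -0.5 kcal/mol, around a median of -1.8 kcal/mol; this step belongs to those counted and lies within that span. Where a further step of this class comes in, take 1.8 kcal/mol off its barrier in the gas phase to estimate the one in the conductor-like model of acetonitrile; the margin on that is 1.3 kcal/mol (so far does the span reach from its median); the margin speaks of the shift alone and leaves open whether the continuum model is right; the margin of this class is larger than half of its median shift (1.3 kcal/mol against 1.8 kcal/mol): in eight of ten counted steps the barrier shifts the same way, by -2.9 kcal/mol at one end and -0.5 kcal/mol at the other. Worked through for this step, 8.7 kcal/mol less 1.8 kcal/mol equals 6.9 kcal/mol; in the conductor-like model of acetonitrile the calculation finds 6.1 kcal/mol, and that leaves 0.8 kcal/mol, inside the margin; the barrier in the gas phase, left as it is, lies 2.6 kcal/mol from the value computed in the conductor-like model of acetonitrile.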